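What barrier does the step `C[C:9](=[S:5])[O:8][c:6]1ccc(Br)cc1>>C[C:9]([S:5][c:6]1ccc(Br)cc1)=[O:8]` have at each of three levels of theory, and how far do these values differ from level to level?

Answer: C6-S5 has to form and C6-O8 has to break. On the left of the arrow, the ring carbon C6 is joined to O8, and O8 is joined to C9; on the right, C6 is joined to S5, and S5 is joined to C9. C9 carries a methyl group on both sides. In the drawing, O8-C9 rises to a double bond and C9-S5 drops to a single bond. The six-membered ring keeps its bromine on the carbon across from C6. The step drawn here, read from left to right, is a 1,3 shift of an aryl group from oxygen to sulfur in O-aryl thiono compounds.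

The saddle point and the minima on both sides were optimised at B3LYP-D3(BJ)/def2-SVP in the gas phase. Each further level is a single point on those geometries. Four questions are open. How high is the saddle point above the reactant at the geometry's own level? What do the further levels give for that same saddle point? What energy separates the two ends of the path? And how far does each further level stand from the geometry's own barrier?

The setting, unless another is named: electronic energy, B3LYP-D3(BJ)/def2-SVP, the gas phase, with a barrier measured from the reactant at its lowest located minimum. For the passage from `CC(=S)Oc1ccc(Br)cc1` to the saddle point, the calculation finds a barrier of 41.7 kcal/mol at B3LYP-D3(BJ)/def2-SVP in the gas phase, in electronic energy, above the reactant at its lowest located minimum. Taking the further levels one basis set after another, the first single point yields a barrier of 41.1 kcal/mol at B3LYP-D3(BJ)/6-31G(d)//B3LYP-D3(BJ)/def2-SVP in the gas phase, in electronic energy, above the reactant at its lowest located minimum. The second single point brings a barrier of 39.7 kcal/mol at B3LYP-D3(BJ)/def2-TZVP//B3LYP-D3(BJ)/def2-SVP in the gas phase, in electronic energy, above the reactant at its lowest located minimum.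

Now the two ends of the path, `CC(=S)Oc1ccc(Br)cc1` on the left and `CC(=O)Sc1ccc(Br)cc1` on the right. The optimised minima yield a -11.3 kcal/mol reaction energy at B3LYP-D3(BJ)/def2-SVP in the gas phase, in electronic energy, between the reactant and the product, each at its lowest located minimum. The first single point on them gives a -10.7 kcal/mol reaction energy at B3LYP-D3(BJ)/6-31G(d)//B3LYP-D3(BJ)/def2-SVP in the gas phase, in electronic energy, between the reactant and the product, each at its lowest located minimum. The second comes to a -13.6 kcal/mol reaction energy at B3LYP-D3(BJ)/def2-TZVP//B3LYP-D3(BJ)/def2-SVP in the gas phase, in electronic energy, between the reactant and the product, each at its lowest located minimum.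

There remains the distance of each single point from the geometry's own barrier, taken in the same order. Beginning with the level named first above, from B3LYP-D3(BJ)/def2-SVP to B3LYP-D3(BJ)/6-31G(d)//B3LYP-D3(BJ)/def2-SVP the barrier, counted from the reactant at its lowest located minimum, moves by 0.6 kcal/mol: the two values count as about the same; both barriers are in electronic energy in the gas phase. For the remaining level, from B3LYP-D3(BJ)/def2-SVP to B3LYP-D3(BJ)/def2-TZVP//B3LYP-D3(BJ)/def2-SVP the barrier, counted from the reactant at its lowest located minimum, falls by 2.0 kcal/mol; both barriers are in electronic energy in the gas phase.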